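`C[C:4]1=[C:7](c2ccccc2F)[CH2:5][CH:3]=[CH:6][CH2:1]1`

Which bonds must be made and which broken, among H5, H1, C5 and C1, in `C[C:4]1=[C:7](c2ccccc2F)[CH2:5][CH:3]=[CH:6][CH2:1]1>>C[c:4]1[c:7](-c2ccccc2F)[cH:5][cH:3][cH:6][cH:1]1.[H][H]`? As drawn, from left to right, this step is a loss of dihydrogen from a cyclohexa-1,4-diene to an arene. Start with the reactant, `C[C:4]1=[C:7](c2ccccc2F)[CH2:5][CH:3]=[CH:6][CH2:1]1`: what does its ring hold? It holds six carbons, with one double bond between C4 and C7 and another between C6 and C3. C4 carries a methyl group, and C7 carries a phenyl ring with fluorine on the carbon next to the point of attachment. Between the two double bonds stand two methylene carbons: C5, joined to C7 and C3, and C1, joined to C6 and C4. Where do the departing hydrogens sit? You find H5 on C5 and H1 on C1. H5-C5 and C1-H1 break and H5-H1 forms, which gives dihydrogen, `[H][H]`, as the second product. What is new in `C[c:4]1[cH:1][cH:6][cH:3][cH:5][c:7]1-c1ccccc1F`? It has a benzene ring, with C5 and C1 now bearing one hydrogen each. Barriers from the reactant at its lowest located minimum, in electronic energy, in the gas phase, on geometries optimised at B3LYP-D3(BJ)/def2-SVP. From B3LYP-D3(BJ)/def2-SVP to B3LYP-D3(BJ)/def2-TZVP this step's barrier goes from 45.7 kcal/mol to 46.2 kcal/mol: by +0.5 kcal/mol. The 100 steps of its class computed alike show +0.4 kcal/mol in the median for that change, eight of ten between +0.2 kcal/mol and +0.6 kcal/mol: this step lies inside that span. For a next step computed alike expect the barrier at B3LYP-D3(BJ)/def2-TZVP within 0.2 kcal/mol of its barrier at B3LYP-D3(BJ)/def2-SVP plus the class's median: it held in eight of ten or more of these steps. Left as it stands, this step's 45.7 kcal/mol at B3LYP-D3(BJ)/def2-SVP lies 0.5 kcal/mol from its barrier at B3LYP-D3(BJ)/def2-TZVP; once the median is added the distance is 0.1 kcal/mol (the sum: 46.1 kcal/mol): within the allowance. This step is one of the 100 steps counted.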